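`[RhH2+:1]<-1<-2(<-[OH]C)(<-[CH2:4]=[CH:5]2CN([C@H]2c3ccccc3C(=O)CC2)C2CCCC2)<-[P:3](c2ccccc2)(c2ccccc2)CCC[P:6]1(c1ccccc1)c1ccccc1`

On both sides of this step a propane chain links P3 and P6, the cyclopentyl group sits on the nitrogen, the ketone ring shares an edge with its benzene ring, and Rh1 keeps its unnamed hydrogen. You asked what moves, and the short answer is H1, with the alkene end C4 as its landing place. Look at the step: `[RhH2+:1]<-1<-2(<-[OH]C)(<-[CH2:4]=[CH:5]2CN([C@H]2c3ccccc3C(=O)CC2)C2CCCC2)<-[P:3](c2ccccc2)(c2ccccc2)CCC[P:6]1(c1ccccc1)c1ccccc1>>[RhH+:1]<-1([C@@H:5]([CH3:4])CN(C2CCCC2)[C@@H]2CCC(c3ccccc23)=O)(<-[OH]C)<-[P:3](CCC[P:6]1(c1ccccc1)c1ccccc1)(c1ccccc1)c1ccccc1`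

The change drawn is an insertion of an alkene into one rhodium-hydrogen bond of a cationic dihydride. In the starting complex Rh1 bears bis(diphenylphosphino)propane and methanol. Behind both geometries and energies stands OrbMol v2, which is a neural network potential. Arrows in the drawing mark ligand atoms that lend electrons to the metal, and arrows from neighbouring carbons stand together for one side-on hold. On the left, the alkene C4-C5 hangs from the nitrogen through a methylene group and sits side-on at Rh1, beside H1. On the right, C5 carries a bond to Rh1 and C4 has become a methyl group. C4-H1 forms, and Rh1-H1 and Rh1-C4 pass into an agostic contact.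

Where does the alkene stand before H1 moves? At the start the alkene is already lined up with the bond from Rh1 to H1. What becomes of the hold of Rh1 once the former H1 sits on C4? At the end H1 and C4 are held by Rh1 in an agostic contact, which the drawing does not show. What accompanies the cation? The system holds one positive charge in all, and no counterion was included.

How far has H1 gone at the top? At the top Rh1-H1 stands at 1.62 Å; it is 1.57 Å at the outset and 1.86 Å at the finish. At the top Rh1-C4 reads 2.24 Å; it is 2.28 Å at the outset and 2.33 Å at the finish. C4-H1 is 1.19 Å at the finish, and no length is given for C4-H1 in the transition state, where the method is less sure. Now follow the carbon pair: C5-C4 passes from 1.37 Å through 1.42 Å at the top to 1.49 Å. Rh1-C5 is 2.17 Å at the top and 2.07 Å at the finish. The two phosphorus atoms answer in opposite senses: Rh1-P6 is 2.39 Å at the outset, 2.34 Å at the top and 2.24 Å at the finish, and Rh1-P3 is 2.27 Å at the outset, 2.32 Å at the top and 2.37 Å at the finish.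

How much does the climb cost? OrbMol v2 imitates ωB97M-V/def2-TZVPD; a small network taught at this level on like steps corrected its electronic energies. Zero-point energy is missing from the electronic energies, and a hydrogen moves in this step. The zero is the first minimum, in gas-phase electronic energy. The step climbs a barrier that comes to 3.7 kcal/mol. The path began from a single starting conformer. Forms with the ligands rearranged were not computed. The second minimum sits 1.9 kcal/mol below the first. From there the step faces a barrier of 5.6 kcal/mol for the way back.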